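`N#C[C:9]#[N+:4][O-:5].O=C1C=CC(=O)[CH:3]=[C:2]1Cl`

Five atoms carry all the change in this step: C9, N4 and O5 of `N#C[C:9]#[N+:4][O-:5]`, and C2 and C3 of `O=C1C=CC(=O)[CH:3]=[C:2]1Cl`. At the saddle point these reacting atoms form a ring of five. What can be read from the drawn structures alone? C9 bears a cyano group and is triply bonded to N4, which carries a formal positive charge; O5 carries the negative one. C2 bears the chlorine, C3 a hydrogen, and each has a ring carbonyl carbon as its other neighbour. C9-C2 forms and O5-C3 forms. C9-N4 drops to a double bond. C2-C3 drops to a single bond. The outcome is `N#C[C:9]1=[N:4][O:5][C@@H:3]2C(=O)C=CC(=O)[C@:2]12Cl`, in which a new five-membered ring shares an edge with the six-membered one.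

How high is the saddle point, and how does the number depend on the level that is asked? Before any figure the convention has to be fixed: barriers are counted from the separated molecules; unless something else is named they are given in electronic energy, in the gas phase, at B3LYP-D3(BJ)/def2-SVP. The saddle point and the minima on both sides were optimised at that level; every other level named below is a single point on those same structures.

What does it do to the barrier to keep the basis set and exchange the functional? Here set against B3LYP-D3(BJ)/def2-SVP, PBE0-D3(BJ)/def2-SVP//B3LYP-D3(BJ)/def2-SVP moves the barrier, counted from the separated molecules, by 0.1 kcal/mol, which counts as about the same, both in electronic energy in the gas phase. What of the two levels with the other basis set? For one of them, set against B3LYP-D3(BJ)/def2-SVP, M06-2X/def2-TZVP//B3LYP-D3(BJ)/def2-SVP raises the barrier, counted from the separated molecules, by 7.7 kcal/mol, both in electronic energy in the gas phase. For the remaining one, set against B3LYP-D3(BJ)/def2-SVP, ωB97M-V/def2-TZVP//B3LYP-D3(BJ)/def2-SVP raises the barrier, counted from the separated molecules, by 3.3 kcal/mol, both in electronic energy in the gas phase.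

A sceptic then wants the heights themselves, each with its level attached. The geometry's own level yields a barrier of 12.9 kcal/mol in electronic energy above the separated molecules at B3LYP-D3(BJ)/def2-SVP in the gas phase. The single point with the same basis set returns a barrier of 13.0 kcal/mol in electronic energy above the separated molecules at PBE0-D3(BJ)/def2-SVP//B3LYP-D3(BJ)/def2-SVP in the gas phase. Next stands a barrier of 20.6 kcal/mol in electronic energy above the separated molecules at M06-2X/def2-TZVP//B3LYP-D3(BJ)/def2-SVP in the gas phase. The fourth value is a barrier of 16.2 kcal/mol in electronic energy above the separated molecules at ωB97M-V/def2-TZVP//B3LYP-D3(BJ)/def2-SVP in the gas phase.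

What lies on the far side of the saddle point? That is a separate question with four answers of its own, taken in the same order. On the optimised structures the calculation finds a reaction energy of -26.5 kcal/mol in electronic energy between the separate, relaxed molecules of the two sides at B3LYP-D3(BJ)/def2-SVP in the gas phase. The second entry is a reaction energy of -32.9 kcal/mol in electronic energy between the separate, relaxed molecules of the two sides at PBE0-D3(BJ)/def2-SVP//B3LYP-D3(BJ)/def2-SVP in the gas phase. Then comes a reaction energy of -31.0 kcal/mol in electronic energy between the separate, relaxed molecules of the two sides at M06-2X/def2-TZVP//B3LYP-D3(BJ)/def2-SVP in the gas phase. The series closes with a reaction energy of -36.6 kcal/mol in electronic energy between the separate, relaxed molecules of the two sides at ωB97M-V/def2-TZVP//B3LYP-D3(BJ)/def2-SVP in the gas phase.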